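In `C/[CH:9]=[C:2](/O)[N:6]=[CH2:5]>>C[C@H:9]1[CH2:5][N:6]=[C:2]1O`, a methyl group and one hydrogen sit on C9, a hydroxyl group sits on C2, and C5 is a methylene end carrying two hydrogens. The class of this step gathers steps that start from one molecule, drawn from a public data set and recomputed alike, in each of which, as here, a carbon-carbon bond forms, a carbon-nitrogen single bond becomes a double bond, a carbon-carbon double bond becomes a single bond and a carbon-nitrogen double bond becomes a single bond. Membership goes by the changing bonds and by which of them share an atom, not by what else the molecule bears; the largest member has 10 non-hydrogen atoms.

How are these atoms linked at the start? The reactant is an open chain whose backbone runs from C9 through C2 and N6 to C5. Double bonds lie at C2-C9 and C5-N6, with a single bond at C2-N6, and the two chain ends C9 and C5 share no bond.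

Which bonds change? C9-C5 forms, joining the two chain ends. C2-C9 drops to a single bond, C2-N6 rises to a double bond, and C5-N6 drops to a single bond.

What shape do the reacting atoms take on the way? At the saddle point, C2, C5, N6 and C9 form a ring of four atoms.

What is new in the product? `C[C@H:9]1[CH2:5][N:6]=[C:2]1O` holds a four-membered ring, closed by the new bond at C9-C5. C9 now bears its methyl group, one hydrogen, C2 and C5, and is a stereocentre as drawn.

Both barriers are electronic energies in the gas phase, counted from the minimum at the reactant end of the path, on geometries from B3LYP-D3(BJ)/def2-SVP. This step's barrier is 38.3 kcal/mol at M06-2X/def2-TZVP and 36.6 kcal/mol at ωB97M-V/def2-TZVP: it moves by -1.7 kcal/mol. In its class, 289 steps computed alike, the same change comes to -2.1 kcal/mol in the median and to between -2.8 kcal/mol and -1.5 kcal/mol in eight of ten: this step lies inside that span. What carries over to a next step computed alike is the barrier at M06-2X/def2-TZVP plus the class's median, with an allowance of 0.7 kcal/mol, as an estimate of the barrier at ωB97M-V/def2-TZVP: eight of ten or more of the counted steps lay inside. Left as it stands, this step's 38.3 kcal/mol at M06-2X/def2-TZVP lies 1.7 kcal/mol from its barrier at ωB97M-V/def2-TZVP; with the median added the sum reads 36.2 kcal/mol and misses by 0.4 kcal/mol: within the allowance. This step is itself among the 289 steps counted.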